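`[H]/N=[C:2](\[C:9]#N)[NH:7][C:4](=O)O`

On the drawn structures, C2 carries a cyano group through C9 and a doubly bonded nitrogen with its hydrogen, and right next to it N7 links C2 to the carboxyl carbon C4: `[H]/N=[C:2](\[C:9]#N)[NH:7][C:4](=O)O>>N#[C:9][C:4](=O)O.N=[C:2]=[NH:7]`. A carbon-carbon bond forms, a carbon-carbon bond breaks, a carbon-nitrogen bond breaks and a carbon-nitrogen single bond becomes a double bond: this step and the other members of its class, steps that start from one molecule, taken from two public data sets and computed anew, share this pattern of bonds. The sorting looks at the changing bonds and at which of them share an atom, at nothing beyond in the molecule; the members hold up to 10 non-hydrogen atoms. The reactant is a single open-chain molecule with eight non-hydrogen atoms. C2 has two nitrogens and one carbon on it. N7 bears one hydrogen and joins C2 to C4. C4 holds a carbonyl oxygen and a hydroxyl group, and C9 has its triple bond to nitrogen. C9 and C4 stand three bonds apart along the chain C9, C2, N7, C4. In this step C2-C9 breaks and C4-C9 forms, which moves the cyano group from C2 to C4. N7-C4 breaks, and N7-C2 rises to a double bond. At the saddle point C2, C9, C4 and N7 form a ring of four atoms. Two molecules result: in `N#[C:9][C:4](=O)O` the cyano group stands directly on the carboxyl carbon C4, and in `N=[C:2]=[NH:7]` C2 bears two double bonds to nitrogen, one of them to N7. The two barriers are taken from the minimum at the reactant end of the path; one level serves throughout, B3LYP-D3(BJ)/def2-SVP in the gas phase, for geometries and harmonic frequencies too; in this class one molecule passes through the saddle point. No vibration is ever at rest; what all of them keep at absolute zero is the zero-point energy, and its change enters the barrier. A correction of -4.5 kcal/mol leads from this step's barrier of 81.4 kcal/mol in electronic energy to 76.9 kcal/mol with zero-point energy. Four in five of 151 counted steps of the class show a correction from -4.2 kcal/mol to -2.4 kcal/mol, median -3.2 kcal/mol; this step's correction lies under that range. An estimate for a further step of the class: its electronic barrier with 3.2 kcal/mol taken off, give or take 1.0 kcal/mol; at least four counted steps in five bear that out. Tried on this step: 81.4 kcal/mol with 3.2 kcal/mol taken off comes to 78.2 kcal/mol; the calculation gives 76.9 kcal/mol: 1.3 kcal/mol off, outside the margin.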